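What can be read off the drawings before anything is computed? In `[CH2:5]=[S+:1][O-:4]` a bare methylene end, C5, is bonded to S1, and S1 carries O4; as drawn, S1 has the positive formal charge and O4 the negative one. In `C[C:6]#[C:9]c1ccc([N+](=O)[O-])cc1` a methyl group sits on C6 and a nitrophenyl ring sits on C9, with C6 and C9 joined by a triple bond. The two alkyne carbons therefore carry different groups, so the two ends of `C=[S+][O-]` can add in two ways.

Which bonds does each way make? On path 1, C5-C6 forms and O4-C9 forms: `[CH2:5]=[S+:1][O-:4].C[C:6]#[C:9]c1ccc([N+](=O)[O-])cc1>>C[C:6]1=[C:9](c2ccc([N+](=O)[O-])cc2)[O:4][S:1][CH2:5]1`. On path 2, C5-C9 forms and O4-C6 forms: `[CH2:5]=[S+:1][O-:4].C[C:6]#[C:9]c1ccc([N+](=O)[O-])cc1>>C[C:6]1=[C:9](c2ccc([N+](=O)[O-])cc2)[CH2:5][S:1][O:4]1`. Both products are five-membered rings, and in both C5-S1 drops to a single bond and C6-C9 drops to a double bond. They differ in what stands on the aryl carbon: O4 on path 1, the methylene carbon C5 on path 2.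

What might one expect from these structures alone? The forecaster reasoned that the nitrophenyl ring on C9 would withdraw electron density through conjugation. It reasoned that C6 would then be the electrophilic site, much as in a conjugate addition. The methyl group on C6 was thought to reinforce that polarization. The forecaster thought that C5 would be the nucleophilic end of the sulfine. Attack by C5 at C6 should leave charge or spin on C9, where the nitroaryl ring could delocalize it. The forecaster argued that path 2 would set C5 on C9 against that polarization. The forecaster expected that path 1 would have the lower barrier.

The level is ωB97M-V/def2-TZVP//B3LYP-D3(BJ)/def2-SVP in the gas phase and the energies are given in electronic energy, unless something else is named; a barrier is counted from the separated molecules. The blind forecast that path 1 would have the lower barrier does not hold: the barrier in electronic energy above the separated molecules at ωB97M-V/def2-TZVP//B3LYP-D3(BJ)/def2-SVP in the gas phase on path 2, 22.3 kcal/mol, and that on path 1, 23.2 kcal/mol, are about the same.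

Two barriers alone leave the saddle points unseen, so what do those structures look like? Bond orders are Wiberg bond orders in the IAO basis, at B3LYP-D3(BJ)/def2-SVP. On both paths the reacting atoms form a ring of five atoms at the transition state. The optimised structure on path 1 has 2.05 Å for C5-C6 and 2.57 Å for O4-C9 at the transition state of path 1. How far have those two bonds come? C5-C6 stands at 42% of its change in bond order, and O4-C9 stands at 16% of its change in bond order. Put side by side, at the transition state of path 1, C5-C6 is further along than O4-C9.

Path 2 has to face the same questions. Its saddle point shows 2.25 Å for C5-C9 and 2.10 Å for O4-C6 at the transition state of path 2. Here C5-C9 stands at 32% of its change in bond order, and O4-C6 stands at 29% of its change in bond order. For this pair, at the transition state of path 2, C5-C9 and O4-C6 are about equally far along.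

Can the two barriers be told apart at all? The barrier in electronic energy above the separated molecules at ωB97M-V/def2-TZVP//B3LYP-D3(BJ)/def2-SVP in the gas phase of path 1 and that of path 2 lie 0.9 kcal/mol apart, which counts as about the same. On that question, path 2 and path 1 lie too close to name a winner.

Where along the reaction do the two saddle points stand? The transition state is early in both paths.

What do the closed rings come to? The reaction energy in electronic energy between the separate, relaxed molecules of the two sides at ωB97M-V/def2-TZVP//B3LYP-D3(BJ)/def2-SVP in the gas phase on path 2, -51.3 kcal/mol, is lower than that on path 1, -49.0 kcal/mol.

One check is left: how do the barriers look at the level used for the geometries? The barrier in electronic energy above the separated molecules at B3LYP-D3(BJ)/def2-SVP in the gas phase on path 2, 12.5 kcal/mol, and that on path 1, 12.0 kcal/mol, are about the same.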